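The bonds to make and break in `CCOC(=O)/[C:6](C)=[S+:4]/[O-:3].CC(=O)[C:7]#[CH:8]>>CCOC(=O)[C@:6]1(C)[S:4][O:3][CH:8]=[C:7]1C(C)=O` can be read straight off the drawing: two bonds form, C6-C7 and O3-C8, and none breaks outright. C6-S4 drops to a single bond, and C7-C8 drops to a double bond. C6 carries the ester group and a methyl group, C7 carries the acetyl group, and C8 carries a hydrogen. The new ring holds five atoms: C6, S4, O3, C8 and C7.

As drawn, from left to right, this step is a 1,3-dipolar cycloaddition of a sulfine (a thiocarbonyl oxide) to an alkyne. This sulfine has two forms, and this step starts from the one with the larger group on carbon across from the oxygen; its barrier and reaction energy count from that form alone.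

Now the practical matter. How high is the barrier to this ring closure? Which kind of energy is meant when somebody quotes that barrier? And where does the count start: with the two bottles' worth of separate molecules, or with the two partners already side by side?

The level is ωB97M-V/def2-TZVP//B3LYP-D3(BJ)/def2-SVP in the gas phase, the energies are given in electronic energy and a barrier is counted from the separated molecules, unless something else is named. On that footing, the step has an 18.5 kcal/mol barrier in electronic energy above the separated molecules at ωB97M-V/def2-TZVP//B3LYP-D3(BJ)/def2-SVP in the gas phase.

Now I work through the kinds of energy in turn. Zero-point energy is the vibrational energy that a molecule keeps even in its lowest state. With that term included, the step has a 19.9 kcal/mol barrier in electronic energy with zero-point energy above the separated molecules at ωB97M-V/def2-TZVP//B3LYP-D3(BJ)/def2-SVP in the gas phase. Enthalpy is the next kind, with a 19.1 kcal/mol barrier in enthalpy above the separated molecules at ωB97M-V/def2-TZVP//B3LYP-D3(BJ)/def2-SVP in the gas phase. Then comes a 34.1 kcal/mol barrier in free energy (harmonic, 1 atm) above the separated molecules at ωB97M-V/def2-TZVP//B3LYP-D3(BJ)/def2-SVP in the gas phase. The treatment of the low modes is the next switch, and it brings a 34.4 kcal/mol barrier in free energy (low modes after Grimme, 1 atm) above the separated molecules at ωB97M-V/def2-TZVP//B3LYP-D3(BJ)/def2-SVP in the gas phase. The standard state is the final switch. The harmonic treatment lands on a 32.3 kcal/mol barrier in free energy (harmonic, 1 M) above the separated molecules at ωB97M-V/def2-TZVP//B3LYP-D3(BJ)/def2-SVP in the gas phase. The low-mode treatment ends at a 32.5 kcal/mol barrier in free energy (low modes after Grimme, 1 M) above the separated molecules at ωB97M-V/def2-TZVP//B3LYP-D3(BJ)/def2-SVP in the gas phase.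

All of these start from the separated molecules. The two partners also meet in a complex at the reactant end of the path, and that minimum is a starting point of its own. That zero gives the step a 26.8 kcal/mol barrier in electronic energy above the complex of the two partners at ωB97M-V/def2-TZVP//B3LYP-D3(BJ)/def2-SVP in the gas phase. In free energy the same zero gives a 28.7 kcal/mol barrier in free energy (low modes after Grimme, 1 M) above the complex of the two partners at ωB97M-V/def2-TZVP//B3LYP-D3(BJ)/def2-SVP in the gas phase.

How far apart do the two zeros lie in the calculation behind the geometries? Counted from the complex of the two partners the barrier in electronic energy at B3LYP-D3(BJ)/def2-SVP in the gas phase is 12.3 kcal/mol higher than counted from the separated molecules. The depth of the complex is no sharp number here: in a double-zeta basis close partners borrow each other's basis functions, and that lowers both the complex and the transition state by a few kcal/mol against the separated molecules.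

Where does the step lead once the ring is closed? The step has a reaction energy of -48.4 kcal/mol in electronic energy between the minima at the two ends of the path at ωB97M-V/def2-TZVP//B3LYP-D3(BJ)/def2-SVP in the gas phase. The path also shows a reaction energy of -55.7 kcal/mol in electronic energy between the minima at the two ends of the path at B3LYP-D3(BJ)/def2-SVP in the gas phase.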